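`C[N+:3](=[CH2:8])[C-:5](C=O)[CH:4]=[O:6]`

Let me look at the atoms. N3 carries a methyl group, a formal positive charge and a double bond to the methylene end C8. C5 sits next to N3, carries the formal negative charge and bears two formyl groups. One of them is C4 with its oxygen O6. The other stays a spectator in the drawing.

Here is the step: `C[N+:3](=[CH2:8])[C-:5](C=O)[CH:4]=[O:6]>>C[N:3]1[CH2:8][O:6][CH:4]=[C:5]1C=O`. The step drawn here, read from left to right, is a ring closure of an acyl azomethine ylide to a 4-oxazoline.

Now I trace the bonds. O6 bonds to C8, so C8-O6 forms. N3-C8 drops to a single bond. C4-O6 drops to a single bond. C5-C4 rises to a double bond. The product holds a five-membered ring of N3, C8, O6, C4 and C5, and its drawing has no formal charges.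

The saddle point and the minima on both sides were optimised at B3LYP-D3(BJ)/def2-SVP. Every other level here is a single point on those geometries. The saddle point has the s-trans shape: the non-reacting carbonyl group on C5 has its oxygen on the side of its bond to C5 away from the forming double bond C5-C4.

So I have three questions. How high is the barrier at the geometry's own level? What does each other level give? How large is each shift?

I fix the count: barriers are counted from the reactant at its lowest located minimum; unless something else is named they are given in electronic energy, in the gas phase, at B3LYP-D3(BJ)/def2-SVP. The calculation gives a 10.8 kcal/mol barrier in electronic energy above the reactant at its lowest located minimum at B3LYP-D3(BJ)/def2-SVP in the gas phase. I keep the geometries and take the basis sets in turn. The first single point comes to a 9.0 kcal/mol barrier in electronic energy above the reactant at its lowest located minimum at B3LYP-D3(BJ)/6-31G(d)//B3LYP-D3(BJ)/def2-SVP in the gas phase. Next I write down a 9.2 kcal/mol barrier in electronic energy above the reactant at its lowest located minimum at B3LYP-D3(BJ)/def2-TZVP//B3LYP-D3(BJ)/def2-SVP in the gas phase. The remaining level has a 9.8 kcal/mol barrier in electronic energy above the reactant at its lowest located minimum at M06-2X/6-311+G(d,p)//B3LYP-D3(BJ)/def2-SVP in the gas phase.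

Now the two ends of the step. What separates them at each level? The geometry's own level has a reaction energy of 0.5 kcal/mol in electronic energy between the separate, relaxed molecules of the two sides at B3LYP-D3(BJ)/def2-SVP in the gas phase. In the same order I note a reaction energy of -0.6 kcal/mol in electronic energy between the separate, relaxed molecules of the two sides at B3LYP-D3(BJ)/6-31G(d)//B3LYP-D3(BJ)/def2-SVP in the gas phase. Then comes a reaction energy of 0.5 kcal/mol in electronic energy between the separate, relaxed molecules of the two sides at B3LYP-D3(BJ)/def2-TZVP//B3LYP-D3(BJ)/def2-SVP in the gas phase. The remaining level has a reaction energy of -3.5 kcal/mol in electronic energy between the separate, relaxed molecules of the two sides at M06-2X/6-311+G(d,p)//B3LYP-D3(BJ)/def2-SVP in the gas phase.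

I return to the barrier and set each level beside the geometry's own. I begin with the same basis set as before: set against B3LYP-D3(BJ)/def2-SVP, B3LYP-D3(BJ)/6-31G(d)//B3LYP-D3(BJ)/def2-SVP lowers the barrier, counted from the reactant at its lowest located minimum, by 1.8 kcal/mol, both in electronic energy in the gas phase. I take the next one: set against B3LYP-D3(BJ)/def2-SVP, B3LYP-D3(BJ)/def2-TZVP//B3LYP-D3(BJ)/def2-SVP lowers the barrier, counted from the reactant at its lowest located minimum, by 1.6 kcal/mol, both in electronic energy in the gas phase. The remaining level closes the set: set against B3LYP-D3(BJ)/def2-SVP, M06-2X/6-311+G(d,p)//B3LYP-D3(BJ)/def2-SVP moves the barrier, counted from the reactant at its lowest located minimum, by 1.0 kcal/mol, which counts as about the same, both in electronic energy in the gas phase.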